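Student: What does the barrier of this ring opening actually mean, when several numbers can be quoted for it?

Tutor: The bonds to look at are those in `C[Si](C)(C)C[C@@H:2]1[C:7](C)=[C:6](C)[C:1]1=O>>C[Si](C)(C)C/[CH:2]=[C:7](\C)[C:6](C)=[C:1]=O`: C1-C2 breaks, C1-C6 rises to a double bond, C7-C2 rises to a double bond, and C6-C7 drops to a single bond. The four-membered ring of the reactant opens to a chain. The step drawn here, read from left to right, is an electrocyclic ring opening of a cyclobutenone to a vinylketene.

How high does the path climb between these two ends? Does that height stay put when the kind of energy changes, or when the method does?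

Energies are given in electronic energy at ωB97M-V/def2-TZVP//B3LYP-D3(BJ)/def2-SVP in the gas phase, unless something else is named, and a barrier is counted from the reactant at its lowest located minimum. The ring opening then has a barrier of 29.6 kcal/mol in electronic energy above the reactant at its lowest located minimum at ωB97M-V/def2-TZVP//B3LYP-D3(BJ)/def2-SVP in the gas phase.

Now take the kinds of energy one at a time. Zero-point vibration comes first, and the step has a barrier of 27.8 kcal/mol in electronic energy with zero-point energy above the reactant at its lowest located minimum at ωB97M-V/def2-TZVP//B3LYP-D3(BJ)/def2-SVP in the gas phase. Enthalpy is the next stop, with a barrier of 28.0 kcal/mol in enthalpy above the reactant at its lowest located minimum at ωB97M-V/def2-TZVP//B3LYP-D3(BJ)/def2-SVP in the gas phase. Free energy comes next, and the step has a barrier of 27.0 kcal/mol in free energy (harmonic, 1 atm) above the reactant at its lowest located minimum at ωB97M-V/def2-TZVP//B3LYP-D3(BJ)/def2-SVP in the gas phase. Changing how the low modes are treated gives a barrier of 27.4 kcal/mol in free energy (low modes after Grimme, 1 atm) above the reactant at its lowest located minimum at ωB97M-V/def2-TZVP//B3LYP-D3(BJ)/def2-SVP in the gas phase.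

The standard state of a free energy is the fixed concentration of each dissolved species, or the fixed pressure of a gas, to which that free energy is referred. With the reference moved to a concentration, the harmonic figure is a barrier of 27.0 kcal/mol in free energy (harmonic, 1 M) above the reactant at its lowest located minimum at ωB97M-V/def2-TZVP//B3LYP-D3(BJ)/def2-SVP in the gas phase. The low-mode figure is a barrier of 27.4 kcal/mol in free energy (low modes after Grimme, 1 M) above the reactant at its lowest located minimum at ωB97M-V/def2-TZVP//B3LYP-D3(BJ)/def2-SVP in the gas phase.

The same steps can be taken at the level of the geometries. There, going from electronic energy to free energy (harmonic, 1 atm) at B3LYP-D3(BJ)/def2-SVP in the gas phase lowers the barrier, counted from the reactant at its lowest located minimum, by 2.6 kcal/mol. For the low-mode treatment, going from electronic energy to free energy (low modes after Grimme, 1 atm) at B3LYP-D3(BJ)/def2-SVP in the gas phase lowers the barrier, counted from the reactant at its lowest located minimum, by 2.2 kcal/mol.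

Now hold the geometries still and change the method. The barrier in electronic energy above the reactant at its lowest located minimum in the gas phase, always with the saddle point and the minima on both sides as optimised at B3LYP-D3(BJ)/def2-SVP, comes to 26.6 kcal/mol at B3LYP-D3(BJ)/def2-SVP, 28.3 kcal/mol at B3LYP/6-31G(d), 26.9 kcal/mol at B3LYP-D3(BJ)/6-31G(d), 27.8 kcal/mol at PBE0-D3(BJ)/def2-TZVP and 29.6 kcal/mol at ωB97M-V/def2-TZVP.

Each of these can be set against the level of the geometries. The first comparison is this one: in electronic energy in the gas phase, the change from B3LYP-D3(BJ)/def2-SVP to B3LYP/6-31G(d)//B3LYP-D3(BJ)/def2-SVP raises the barrier, counted from the reactant at its lowest located minimum, by 1.7 kcal/mol. A second stands beside it: in electronic energy in the gas phase, the change from B3LYP-D3(BJ)/def2-SVP to B3LYP-D3(BJ)/6-31G(d)//B3LYP-D3(BJ)/def2-SVP moves the barrier, counted from the reactant at its lowest located minimum, by 0.3 kcal/mol, which counts as about the same. A third remains: in electronic energy in the gas phase, the change from B3LYP-D3(BJ)/def2-SVP to PBE0-D3(BJ)/def2-TZVP//B3LYP-D3(BJ)/def2-SVP raises the barrier, counted from the reactant at its lowest located minimum, by 1.2 kcal/mol.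

Where does the step lead? The ring opening has a 6.0 kcal/mol reaction energy in electronic energy between the minima at the two ends of the path at ωB97M-V/def2-TZVP//B3LYP-D3(BJ)/def2-SVP in the gas phase. The same path has a 4.6 kcal/mol reaction energy in electronic energy between the minima at the two ends of the path at B3LYP-D3(BJ)/def2-SVP in the gas phase.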